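What the forecaster had in this case was limited: the structures, the bonds that change, the level of theory, the medium and the question asked. It saw no number of the calculation, neither an energy nor a length.

The reaction as drawn is `O=C(c1ccccc1)N[C@H](C)C([S:3][CH:4]Cc1ccc(cc1)-c1ccccc1)=O.c1(S(=O)([CH:6]=[CH2:2])=O)ccccc1>>c1cc(S([CH:6][CH2:2][C@@H:4]([S:3]C([C@@H](C)NC(=O)c2ccccc2)=O)Cc2ccc(-c3ccccc3)cc2)(=O)=O)ccc1`. The drawing shows an attack of a carbon radical on an alkene bearing an acceptor group. In the substrate, S3 stands between a carbonyl carbon and C4, and C4 carries the unpaired electron and a methylene group bearing a biphenyl unit. In the phenyl vinyl sulfone, C2 is the methylene end of the alkene and C6 carries the sulfonyl group. The one bond drawn as new is C4-C2. In the product, C2-C6 becomes a single bond and the unpaired electron stands on C6.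

From the structures alone, the forecaster pictured a moderately nucleophilic radical meeting an electron-poor alkene. It reasoned that the sulfonyl group would lower the acceptor orbital of the alkene, and that the sulfur lone pair would raise the singly occupied orbital at C4. Polar charge transfer toward the sulfone should help the transition state. The forecaster argued that the acyl group on S3 would weaken this donation, because it would draw some of the lone pair into the thioester group. Delocalisation onto sulfur should make the radical somewhat more stable than a plain secondary alkyl radical, and that should add a little to the barrier. Attack at the methylene terminus C2 should be easy. Turning a pi bond into a sigma bond should make the step clearly exothermic, so the transition state should be early, with a long forming bond. The forecaster reasoned that the free-energy barrier would stand slightly above the electronic one, because the transition state should be tighter and should lose soft motions.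

Now the calculation. OrbMol v2 (a neural network potential) provided the energies and geometries. Throughout, the scale is gas-phase free energy (1 atm, 298 K, low modes treated after Grimme), from the partners' complex.

The overall balance of the step is a -12.6 kcal/mol reaction energy from start to end of the path. For the climb, the computation finds a 10.2 kcal/mol barrier. On the height of this barrier, the blind guess of 9.0 kcal/mol for the barrier turned out 1.2 kcal/mol too low. Just one starting arrangement and conformer of the partners was followed.

The geometries come next. The alkene bond of the sulfone appears as C2-C6 at 1.32 Å at the reactant end of the path, C2-C6 at 1.36 Å at the transition state and C2-C6 at 1.49 Å in the path's last minimum. The bond from sulfur to the radical carbon appears as S3-C4 at 1.71 Å at the path's reactant end, S3-C4 at 1.74 Å at the saddle and S3-C4 at 1.82 Å at the path's end. The new bond shows C4-C2 at 1.56 Å at the path's product end and C4-C2 at 2.19 Å in the transition structure. Concerning the new bond, the forecast of 2.30 Å for C4-C2 came out 0.11 Å too long. The potential was built to copy ωB97M-V/def2-TZVPD.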